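Take a look at the reaction as drawn, with its atoms labelled: `C[C@H:8]1[CH:7]=[C:1](c2ccncc2)[CH2:3][C:4]1=[O:2]>>C/[CH:8]=[CH:7]/[C:1](c1ccncc1)=[CH2:3].[C-:4]#[O+:2]`. What sits where? You have a five-membered ring holding C8, C7, C1, C3 and C4. C4 is the carbonyl carbon, with O2 on it. One neighbour of C4 is C3, a plain methylene carbon. The other neighbour is C8, which carries a methyl group and one hydrogen. Across the ring from C4 lies the double bond between C7 and C1, and C1 carries the pyridyl ring.

Now compare the two sides. C8-C4 and C3-C4 break, so C4 and O2 leave the ring as carbon monoxide. C4-O2 rises to the triple bond of that small molecule. C8-C7 rises to a double bond, C1-C3 rises to a double bond, and C7-C1 drops to a single bond. In the diene on the right, the methyl group stands on the end carbon C8, the pyridyl ring stands on the inner carbon C1, and C3 is the methylene end. As drawn, from left to right, this step is a cheletropic loss of carbon monoxide from a cyclic ketone to a diene.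

Suppose you had only these structures. What should you expect? Here is how a forecaster went about it. The forecaster reasoned that the electron count would make the step concerted and thermally allowed, with a single transition state and no intermediate.

Which of the two bonds at C4 should go ahead? The forecaster argued that a stretching C8-C4 would spread allylic character over C8, C7 and C1. It reasoned that both ends of that unit would be stabilised, C8 by its methyl group and C1 by the pyridyl ring. A lead for C3-C4 would put the pyridyl ring on the central carbon of the allylic unit and should help far less. The forecaster concluded that C8-C4 would break earlier than C3-C4.

How far along should the top of the climb lie? The forecaster reasoned that both bonds would have to stretch and the diene largely form before the fragments part. It concluded that the transition state would be central.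

And the price of all this? The forecaster judged that a pair of single bonds would be traded for the weaker gain of conjugation and the strong triple bond of carbon monoxide. It expected the methyl group and the pyridyl ring to bring the barrier down somewhat through the allyl-like transition state.

Now for the calculation. You need two conventions in hand before any number comes. Unless something else is named, an energy here is an electronic energy at B3LYP-D3(BJ)/def2-SVP in the gas phase, and a barrier is counted from the minimum at the reactant end of the path. The charges are IAO charges and the bond orders are of Wiberg's kind, in the IAO basis.

Walk up the path with me and keep your eye on the two bonds at C4, the ones that have to break. 26% into the stretch of the path in which the bonds change, the electronic energy at B3LYP-D3(BJ)/def2-SVP in the gas phase stands at 37.1 kcal/mol above the minimum at the reactant end of the path; C8-C4 is 1.91 Å long (bond order 0.70), C3-C4 is 1.71 Å long (0.83).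

Where is the top of the climb? The transition state lies at 54% of the stretch of the path in which the bonds change. Look at the same two bonds at that spot: 54% into the stretch of the path in which the bonds change, the electronic energy at B3LYP-D3(BJ)/def2-SVP in the gas phase stands at 52.6 kcal/mol above the minimum at the reactant end of the path; C8-C4 is 2.18 Å long (bond order 0.36), C3-C4 is 2.06 Å long (0.44). At 54% of that stretch the path is not yet at its end: the energy there lies 24.2 kcal/mol above the minimum at the product end of the path. The step carries a reaction energy of 28.4 kcal/mol in electronic energy between the minima at the two ends of the path at B3LYP-D3(BJ)/def2-SVP in the gas phase.

How high is the top of the climb? The calculation arrives at a barrier in electronic energy above the minimum at the reactant end of the path at B3LYP-D3(BJ)/def2-SVP in the gas phase that comes to 52.6 kcal/mol. Beside it stands a barrier in electronic energy above the minimum at the reactant end of the path at ωB97M-V/def2-TZVP//B3LYP-D3(BJ)/def2-SVP in the gas phase that comes to 54.8 kcal/mol. The blind forecast of 42.0 kcal/mol for the barrier in electronic energy above the minimum at the reactant end of the path at B3LYP-D3(BJ)/def2-SVP in the gas phase came out 10.6 kcal/mol too low.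

As for the place of this saddle point, the blind forecast that the transition state would be central holds: judged by how far the bond changes have come, the transition state is central.

Now take the two bonds at C4 one at a time. Where along the path does each stand at the midpoint of its own change? C8-C4 reaches half of its change at 46% of the stretch of the path in which the bonds change, and C3-C4 reaches half of its change at 51% of that stretch. In terms of sequence, the blind forecast that C8-C4 would change before C3-C4 along the path stays open: the calculation does not settle it.

What about the path as a whole? The forecast that the path would run in one stage holds: the path has a single stage. This step's reaction energy is better taken from ωB97M-V/def2-TZVP, which on the same geometries gives +23.8 kcal/mol.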